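`CC(=O)[N-:1]/[N+:4](C)=[N:3]/C.CC(C)[C:6]#[CH:2]>>CC(=O)[N:1]1[N:4](C)[N:3](C)[CH:2]=[C:6]1C(C)C`

`C/[N:3]=[N+:4](\C)[N-:1]C(=O)C(F)(F)F.CC(C)[C:6]#[CH:2]>>CC(C)[C:6]1=[CH:2][N:3](C)[N:4](C)[N:1]1C(=O)C(F)(F)F`

The pair shown is made of two reactions of a single class: from left to right as drawn, a 1,3-dipolar cycloaddition of an azimine to an alkyne each time.

One group separates the two reactions: on N1 the acetyl member carries an acetyl group and the trifluoroacetyl member a trifluoroacetyl group. Swap the three hydrogens of the acetyl methyl for three fluorines and one structure becomes the other. On the left-hand side of each member stand two molecules. One is the azimine, a chain of three nitrogens, N1, N4 and N3, with a methyl group on N4 and another on N3; N1 carries the formal negative charge, N4 the formal positive charge, and N3-N4 is drawn as a double bond. The other is an alkyne with an isopropyl group on C6 and a hydrogen on C2. On the right-hand side of each member stands one molecule, a five-membered ring of N1, N4, N3, C2 and C6, with no formal charges. Two bonds are new on that side: N3-C2 and N1-C6. No pair of atoms loses its bond altogether. N3-N4 drops to a single bond, and C2-C6, a triple bond on the left-hand side, is a double bond on the right-hand side. The changed group sits on N1 on both sides, an atom that gains a bond: its carbonyl carbon is bonded directly to N1. The fluorines of the trifluoroacetyl member stand further off, three bonds from N1.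

One definition serves both members: right-hand side less left-hand side, taken between the separate, relaxed molecules of the two sides; the four reaction energies are electronic energies, computed at B3LYP-D3(BJ)/def2-SVP; a difference of 1.0 kcal/mol or less is too close to call; above that, the lower reaction energy is the more negative or less positive one; the four numbers rest on the structures optimised in the gas phase.

For the reaction energy in the gas phase the calculation returns -67.9 kcal/mol for the acetyl member and -66.4 kcal/mol for the trifluoroacetyl member: a difference of 1.5 kcal/mol, and the acetyl member lies lower.

The reaction energies in a conductor-like polarizable continuum model of acetonitrile are -60.2 kcal/mol (the acetyl member) and -56.8 kcal/mol (the trifluoroacetyl member); the acetyl member's reaction energy is the lower of the two, by 3.4 kcal/mol.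

The difference, the trifluoroacetyl member's reaction energy less the acetyl member's, is what a formal exchange would cost or give: the trifluoroacetyl member's reaction forwards together with the acetyl member's backwards.

Between the gas phase and the conductor-like model of acetonitrile the shifts in reaction energy are +7.7 kcal/mol for the acetyl member, +9.6 kcal/mol for the trifluoroacetyl member; that takes the difference from +1.5 kcal/mol to +3.4 kcal/mol: a change of 1.9 kcal/mol.

From 377 reactions of this class 570 pairs were formed and counted: the median sizes are 6.7 kcal/mol for the shift of a reaction energy and 1.4 kcal/mol for the change of a difference; in eight pairs out of ten the change stays at 3.1 kcal/mol or less; a lower member can be named in the gas phase in 447 pairs: in the conductor-like model of acetonitrile the same member is lower in 399, the other in 4, and the call is too close in 44; this pair was itself counted.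

If the pair is a new one of this class, no correction is applied: the difference in the gas phase is taken over in the conductor-like model of acetonitrile, and eight times out of ten that misses by 3.1 kcal/mol or less; the lower member stays the lower in 399 of 447 pairs that can be ranked; one reaction energy alone shifts by 6.7 kcal/mol in the median, at least double the 1.4 kcal/mol of a difference; the counts compare one setting with the other and give no verdict on the continuum model.

This pair's own difference changes by 1.9 kcal/mol between the two settings, within the rule's 3.1 kcal/mol; the ranking is the same both times: the acetyl member lies lower in the gas phase and in the conductor-like model of acetonitrile.

How often such an estimate holds was counted on some computed cases of the class; for further cases it may hold less often.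

With the geometries unchanged, a better level, ωB97M-V/def2-TZVP, gives gas-phase reaction energies of -65.9 kcal/mol for the acetyl member and -63.3 kcal/mol for the trifluoroacetyl member.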